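`C[S@:8](=O)Cc1ccccc1.C[C:3](=[O:9])[O:2][OH:7]`

Bonds to make and break: S8-O7 and H7-O9 form, O7-H7 and O7-O2 break, in `C[S@:8](=O)Cc1ccccc1.C[C:3](=[O:9])[O:2][OH:7]>>C[S@:8](=O)(Cc1ccccc1)=[O:7].C[C:3]([OH:9])=[O:2]`. As drawn, from left to right, this step is an oxidation of a sulfoxide to a sulfone by a peracid.

The sulfoxide is `C[S@:8](=O)Cc1ccccc1`. S8 carries a methyl group, a benzyl group and one oxygen, and all three stay bonded to S8 on both sides of the arrow. No bond of the benzene ring stands among those that change. The new oxygen on S8 is O7. In the peracid `C[C:3](=[O:9])[O:2][OH:7]`, O7 carries H7 and is bonded to O2. O2 is bonded to C3, and C3 carries O9 and a methyl group. So O7 has to change partners, from O2 to S8, and H7 has to move from O7 to O9. On the acid side, C3-O9 drops to a single bond and O2-C3 rises to a double bond, as the drawing has it. O7 appears in three of the four bonds: S8-O7, O7-H7 and O7-O2. H7 appears in two of them.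

Conventions for these notes. By bond order is meant the Wiberg bond order in the IAO basis, by charge the IAO charge. Energies are given in electronic energy at B3LYP-D3(BJ)/def2-SVP in the gas phase, unless something else is named, and a barrier is counted from the complex of the two partners.

Start with the two heavy-atom bonds at O7, S8-O7 and O7-O2, and keep an eye on H7 as well: 24% into the stretch of the path in which the bonds change, the electronic energy at B3LYP-D3(BJ)/def2-SVP in the gas phase stands at 11.8 kcal/mol above the complex of the two partners; S8-O7 is 2.22 Å long (bond order 0.24), H7-O9 is 1.71 Å long (0.12), O7-H7 is 1.00 Å long (0.74), O7-O2 is 1.69 Å long (0.65).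

Where does the transition state lie? The transition state comes at 35% of the stretch of the path in which the bonds change. How high is it? The calculation gives a barrier in electronic energy above the complex of the two partners at B3LYP-D3(BJ)/def2-SVP in the gas phase that comes to 12.5 kcal/mol. Beside it stands a barrier in electronic energy above the complex of the two partners at ωB97M-V/def2-TZVP//B3LYP-D3(BJ)/def2-SVP in the gas phase that comes to 22.2 kcal/mol.

How far have the four bonds moved at that saddle point? The four forming and breaking bonds have made 23% of their change in bond order at the transition state, on average: by that measure (under 40% early, over 60% late) it is early; where it lies on the way, in per cent of the stretch, is another measure. Which has come further there, O7-O2 or S8-O7? At the transition state, O7-O2 is further along than S8-O7. And O7-O2 against O7-H7? O7-O2 is further along than O7-H7 at the transition state. What about the two bonds at H7? H7-O9 and O7-H7 are about equally far along at the transition state.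

Do the bonds change together or one after the other? Along the path O7-O2 changes before S8-O7, and along the path O7-H7 lags behind S8-O7. Along the path H7-O9 and O7-H7 change together. Bond by bond, O7-O2 is half changed at 38% of the stretch of the path in which the bonds change, S8-O7 is half changed at 57% of that stretch, and O7-H7 is half changed at 87% of that stretch. The path has a single stage.

Now H7, the atom to watch at this stage, with O7-H7 and H7-O9 in view: 99% into the stretch of the path in which the bonds change, the electronic energy at B3LYP-D3(BJ)/def2-SVP in the gas phase stands at 31.8 kcal/mol below the complex of the two partners; S8-O7 is 1.62 Å long (bond order 1.02), H7-O9 is 1.03 Å long (0.68), O7-H7 is 1.58 Å long (0.17), O7-O2 is 2.32 Å long (0.02). The point at 99% of that stretch is not the path's end: its energy stands 33.8 kcal/mol above the minimum at the product end of the path. The calculation finds a -65.6 kcal/mol reaction energy in electronic energy between the minima at the two ends of the path at B3LYP-D3(BJ)/def2-SVP in the gas phase. A basis as small as def2-SVP describes oxidised sulfur poorly. This step's reaction energy is better taken from ωB97M-V/def2-TZVP, which on the same geometries gives -79.1 kcal/mol.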